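`COc1ccc([C:4]#[N+:6][O-:1])cc1.C1[CH:7]=[CH:8]1>>COc1ccc([C:4]2=[N:6][O:1][C@H:8]3C[C@@H:7]23)cc1`

`COc1ccccc1[C:4]#[N+:6][O-:1].C1[CH:7]=[CH:8]1>>COc1ccccc1[C:4]1=[N:6][O:1][C@@H:8]2C[C@H:7]12`

The pair shown is made of two reactions of a single class: from left to right as drawn, a 1,3-dipolar cycloaddition of a nitrile oxide to an alkene each time.

One thing separates the two structures: the position of the methoxy group on the benzene ring bonded to C4. In the 4-methoxyphenyl member the methoxy oxygen is bonded to the ring carbon para to the carbon attached to C4, three ring bonds from it; in the 2-methoxyphenyl member it is bonded to the ring carbon ortho to that carbon, one ring bond from it. The substituted ring stands on C4, an atom whose bonds change, on the left-hand and the right-hand side alike, and the methoxy group lies further off in both members. The left-hand side of each reaction holds two molecules: the nitrile oxide, with C4 triply bonded to N6, a positive formal charge on N6 and a negative one on O1, and cyclopropene, with its double bond C7-C8 and a methylene carbon. The right-hand side holds one molecule with no formal charges. Two bonds form, C4-C7 and O1-C8. C4-N6 drops to a double bond, and C7-C8 drops to a single bond. The atoms C4, N6, O1, C8 and C7 make a five-membered ring, which shares C7-C8 with a three-membered ring.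

Only the level changes; the reaction energies stay electronic and in the gas phase; one definition serves both members: right-hand side less left-hand side, taken between the separate, relaxed molecules of the two sides; two reaction energies within 1.0 kcal/mol of each other are too close to call; otherwise the more negative one is named as the lower; reactants and products keep the structures optimised at B3LYP-D3(BJ)/def2-SVP, at whichever level their energy is computed. At B3LYP-D3(BJ)/def2-SVP the reaction energy of the 4-methoxyphenyl member is -69.0 kcal/mol and that of the 2-methoxyphenyl member -67.6 kcal/mol; the two differ by 1.4 kcal/mol, with the 4-methoxyphenyl member the lower. The 4-methoxyphenyl member has a reaction energy of -64.8 kcal/mol at B3LYP-D3(BJ)/def2-TZVP, the 2-methoxyphenyl member one of -62.9 kcal/mol; the difference comes to 1.9 kcal/mol, and the lower value belongs to the 4-methoxyphenyl member. Run the 2-methoxyphenyl member's reaction forwards and the 4-methoxyphenyl member's backwards, on paper: the energy of that exchange is the 2-methoxyphenyl member's reaction energy less the 4-methoxyphenyl member's. The 4-methoxyphenyl member's reaction energy shifts by +4.2 kcal/mol between B3LYP-D3(BJ)/def2-SVP and B3LYP-D3(BJ)/def2-TZVP; the 2-methoxyphenyl member's shifts by +4.7 kcal/mol; that takes the difference from +1.4 kcal/mol to +1.9 kcal/mol: a change of 0.5 kcal/mol. From 961 reactions of this class 865 pairs were formed and counted: the median shift of a reaction energy is 4.4 kcal/mol in size, the median change of a difference 0.5 kcal/mol; eight in ten differences change by 0.9 kcal/mol or less; of 624 pairs with a lower member at B3LYP-D3(BJ)/def2-SVP, that member is still the lower at B3LYP-D3(BJ)/def2-TZVP in 541, the other one in none, and the call is too close in 83; that count includes this pair. If the pair is a new one of this class, estimate the difference at B3LYP-D3(BJ)/def2-TZVP by the one at B3LYP-D3(BJ)/def2-SVP; eight times out of ten the two lie within 0.9 kcal/mol; the lower member stays the lower in 541 of 624 pairs that can be ranked; for a single reaction energy the median shift is 4.4 kcal/mol, two times the difference's 0.5 kcal/mol or more; the 0.9 kcal/mol reflects how the differences scatter, not how accurate either level is. Held against that rule, this pair's difference changes by 0.5 kcal/mol, within the rule's 0.9 kcal/mol; and the 4-methoxyphenyl member keeps the lower reaction energy from B3LYP-D3(BJ)/def2-SVP to B3LYP-D3(BJ)/def2-TZVP.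

How often such an estimate holds was counted on some computed cases of the class; for further cases it may hold less often.

B3LYP-D3(BJ)/def2-TZVP puts the reaction energies too high: on the same geometries ωB97M-V/def2-TZVP gives -75.2 kcal/mol for the 4-methoxyphenyl member and -73.7 kcal/mol for the 2-methoxyphenyl member.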